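Take the reaction as drawn, `CC(=O)OC[C:3]#[C:4][CH2:9][O:2][S:8]C(C)C>>CC(=O)OC[C:3](=[C:4]=[CH2:9])[S@@:8](C(C)C)=[O:2]`, and start with the groups on its reacting atoms. C3 carries a methylene bearing an acetate ester group, C9 is a methylene with two hydrogens, and S8 carries an isopropyl group. The step drawn here, read from left to right, is a [2,3]-sigmatropic rearrangement of a propargylic sulfenate to an allenyl sulfoxide. What is the molecule on the left? It is an open chain: the ester oxygen is joined through that methylene to C3, C3 is triple-bonded to C4, C4 is joined to C9, C9 to O2, and O2 to S8, which has two single bonds. And the molecule on the right? It is an allene whose three carbons are C3, C4 and C9, with C9 as its terminal methylene. C3 holds S8 and the ester-bearing methylene, and S8 is a sulfoxide sulfur, drawn as a stereocentre, bound to O2, C3 and the isopropyl group. Which bond is new? C3-S8 forms. Which is gone? C9-O2 breaks. What of the other bonds along the chain? C4-C9 rises to a double bond, O2-S8 rises to a double bond, and C3-C4, triple on the left, is double on the right. The two levels differ in how the energy is computed, not in the structures: the geometries are those of B3LYP-D3(BJ)/def2-SVP; all energies are electronic energies in the gas phase; a reaction energy is the difference between the reactant and the product, each at its lowest located minimum. This step's reaction energy is 4.0 kcal/mol at B3LYP-D3(BJ)/def2-SVP and -6.7 kcal/mol at B3LYP-D3(BJ)/def2-TZVP; the shift is -10.7 kcal/mol; the reaction energy's sign turns between the two levels. Among the 138 steps counted for this class, shifts run from -13.0 kcal/mol to -11.2 kcal/mol in eight cases of ten, with a median of -11.8 kcal/mol; among those counted, this step lies over that span. As to a further step of the class, take 11.8 kcal/mol off its reaction energy at B3LYP-D3(BJ)/def2-SVP to estimate the one at B3LYP-D3(BJ)/def2-TZVP, with a margin of 1.2 kcal/mol, that span's farthest reach from its median; that margin is on the change of level alone. Applied to this step, the rule turns 4.0 kcal/mol into -7.8 kcal/mol (less 11.8 kcal/mol); the value computed at B3LYP-D3(BJ)/def2-TZVP is -6.7 kcal/mol; the two values lie 1.1 kcal/mol apart, inside the margin; the rule aside, 10.7 kcal/mol separates the value at B3LYP-D3(BJ)/def2-SVP from the value at B3LYP-D3(BJ)/def2-TZVP; since the margin is the span's longer side, a step beyond the end nearer the median can still lie inside it.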